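How high is the barrier of the step `C[C:7]1=[C:2](c2ccncc2)[O:8][C:10](=[O:9])[C:4]1=[O:5]>>C[C:7]([C:2](c1ccncc1)=[O:8])=[C:4]=[O:5].[C-:10]#[O+:9]`, and how far does that number differ from one level of theory to another?

Two bonds break, O8-C10 and C10-C4, and no bond forms between atoms that were apart. Both broken bonds end at C10, the carbon that carries O9. C10 sits in a ring of five atoms, C7, C2, O8, C10 and C4, and with both of its ring bonds gone it leaves with O9 and nothing else. C10-O9 rises from a double bond to the triple bond of carbon monoxide. The remaining chain runs from O8 through C2 and C7 to C4 and O5. In this chain O8-C2 rises to a double bond, C7-C2 drops to a single bond and C4-C7 rises to a double bond. C7 keeps its methyl group, and C2 keeps the pyridine ring, which is joined through the carbon opposite its nitrogen. As drawn, from left to right, this step is a loss of carbon monoxide from a furan-2,3-dione to an alpha-oxoketene.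

Three questions are open. How high is the saddle point at which O8-C10 and C10-C4 break? How far does that height differ when the energy is taken at another level? And what is the reaction energy between the two sides?

The saddle point and the minima on both sides were optimised at B3LYP-D3(BJ)/def2-SVP, and every other level here is a single point on those geometries. For what comes now, energies are given in electronic energy at B3LYP-D3(BJ)/def2-SVP in the gas phase, unless something else is named, and a barrier is counted from the reactant at its lowest located minimum.

Three other levels stand beside the geometry's own, taken here one after another. Going from B3LYP-D3(BJ)/def2-SVP to B3LYP-D3(BJ)/6-31G(d)//B3LYP-D3(BJ)/def2-SVP, in electronic energy in the gas phase, lowers the barrier, counted from the reactant at its lowest located minimum, by 1.9 kcal/mol. Next in turn, going from B3LYP-D3(BJ)/def2-SVP to ωB97M-V/def2-TZVP//B3LYP-D3(BJ)/def2-SVP, in electronic energy in the gas phase, lowers the barrier, counted from the reactant at its lowest located minimum, by 2.2 kcal/mol. For the last of the three, going from B3LYP-D3(BJ)/def2-SVP to ωB97X-D/def2-TZVP//B3LYP-D3(BJ)/def2-SVP, in electronic energy in the gas phase, moves the barrier, counted from the reactant at its lowest located minimum, by 0.1 kcal/mol, which counts as about the same.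

What are the barriers themselves? For the opening of the ring, the calculation gives a 34.8 kcal/mol barrier in electronic energy above the reactant at its lowest located minimum at B3LYP-D3(BJ)/def2-SVP in the gas phase. The same saddle point carries a 32.9 kcal/mol barrier in electronic energy above the reactant at its lowest located minimum at B3LYP-D3(BJ)/6-31G(d)//B3LYP-D3(BJ)/def2-SVP in the gas phase. Computed on those structures, the step also has a 32.6 kcal/mol barrier in electronic energy above the reactant at its lowest located minimum at ωB97M-V/def2-TZVP//B3LYP-D3(BJ)/def2-SVP in the gas phase. The last single point returns a 34.9 kcal/mol barrier in electronic energy above the reactant at its lowest located minimum at ωB97X-D/def2-TZVP//B3LYP-D3(BJ)/def2-SVP in the gas phase.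

Now the two sides of the equation, the ring compound on the left and the open chain with carbon monoxide on the right. The optimised minima yield a 24.3 kcal/mol reaction energy in electronic energy between the separate, relaxed molecules of the two sides at B3LYP-D3(BJ)/def2-SVP in the gas phase. Next comes a 23.7 kcal/mol reaction energy in electronic energy between the separate, relaxed molecules of the two sides at B3LYP-D3(BJ)/6-31G(d)//B3LYP-D3(BJ)/def2-SVP in the gas phase. The third entry for this step is a 16.0 kcal/mol reaction energy in electronic energy between the separate, relaxed molecules of the two sides at ωB97M-V/def2-TZVP//B3LYP-D3(BJ)/def2-SVP in the gas phase. The fourth is an 18.2 kcal/mol reaction energy in electronic energy between the separate, relaxed molecules of the two sides at ωB97X-D/def2-TZVP//B3LYP-D3(BJ)/def2-SVP in the gas phase.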